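Notes to self on the enamide ring closure `C[C:1](N[CH:9]=O)=[C:2](C)C>>C[C@@:1]1([CH:2](C)C)N[C:9]1=O`. The forecaster could see the two drawn structures, the list of bonds that change, the level and the medium. It could see no energy, no distance and no bond order from the calculation.

What the drawings say. The reactant `C[C:1](N[CH:9]=O)=[C:2](C)C` has a formyl group on nitrogen, and that nitrogen sits on C1 of a carbon-carbon double bond. C2 carries two methyl groups, C1 one methyl group. In the product `C[C@@:1]1([CH:2](C)C)N[C:9]1=O` there is a three-membered ring made of C1, the nitrogen and C9, with the carbonyl oxygen outside the ring. Between the two pictures C2-H9 forms, C1-C9 forms and C9-H9 breaks. C1-C2 drops to a single bond. The reacting atoms C1, C2, H9 and C9 make a ring of four at the saddle point.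

Now the forecast. The forecaster reasoned that the formyl bond to hydrogen is strong and would have to be given up before the new bond at C2 pays anything back. It thought that the nitrogen lone pair would lose its conjugation with carbonyl and alkene as the small ring closes. The forecaster judged the product to be much higher in energy than the reactant, and it concluded that the barrier should be very high. The forecaster inferred that the transition state should be late. H9 was expected to sit closer to C2 than to C9.

Geometry from the calculation comes next. The saddle point shows 1.51 Å for C2-H9 and 1.61 Å for C1-C9 and 1.33 Å for C9-H9 at the transition state. So the guess that H9 would sit closer to C2 than to C9 does not hold.

For how much each bond has changed I need a definition: the charges are IAO charges and the bond orders are of Wiberg's kind, in the IAO basis, at B3LYP-D3(BJ)/def2-SVP on the data set's geometries. The calculation gives C2-H9 with a bond order of 0.36 at the transition state, C1-C9 with a bond order of 0.64 and C9-H9 with a bond order of 0.49. The former double bond appears as C1-C2 with a bond order of 1.08. As shares of change: C2-H9 stands at 38% of its change in bond order, and C9-H9 stands at 45% of its change in bond order. For the carbon-carbon closure, C1-C9 stands at 71% of its change in bond order. On the two forming bonds: at the transition state, C2-H9 is less advanced than C1-C9. Averaged, on average the three forming and breaking bonds stand at 51% of their change in bond order at the transition state.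

Charges at the four reacting atoms, for later reference: the calculation gives a charge of 0.36 e on C9 and a charge of 0.06 e on H9.

Energies. Convention for these notes: what follows is electronic energy at B3LYP-D3/TZVP in the gas phase wherever nothing else is named, with each barrier counted from the reactant as the data set optimised it on its own. The RGD1 data set reports no path followed from this saddle point at a DFT level; it assigned the saddle point to this reaction with a trained classifier; the energies, at B3LYP-D3/TZVP, are the set's own, and the bond orders and charges are ours, at B3LYP-D3(BJ)/def2-SVP on the set's geometries. The calculation gives a 97.5 kcal/mol barrier in electronic energy at B3LYP-D3/TZVP in the gas phase (above the reactant as the data set optimised it on its own). The two sides differ by a reaction energy of 26.7 kcal/mol in electronic energy at B3LYP-D3/TZVP in the gas phase (between the molecules of the two sides, each as the data set optimised it on its own). For the way back the calculation gives a 70.8 kcal/mol reverse barrier in electronic energy at B3LYP-D3/TZVP in the gas phase (above the product as the data set optimised it on its own).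

Verdicts, item by item. On the barrier: the blind forecast of 62.0 kcal/mol for the barrier in electronic energy at B3LYP-D3/TZVP in the gas phase (above the reactant as the data set optimised it on its own) came out 35.5 kcal/mol too low. On the position of the transition state: the blind forecast that the transition state would be late does not hold: the transition state is central. On the forming bond to hydrogen: the blind forecast of 1.40 Å for C2-H9 at the transition state came out 0.11 Å too short, which counts as a hit. On the breaking bond to hydrogen: the forecast of 1.50 Å for C9-H9 came out 0.17 Å too long.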